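In `COC(=O)[C:8]1=[C:4](c2ncco2)[O:5][C:3](=[O:9])[C:7]1=[O:1]>>COC(=O)[C:8]([C:4](c1ncco1)=[O:5])=[C:7]=[O:1].[C-:3]#[O+:9]`, which bonds have to be made and which broken, and how does this step stand in its class?

The step drawn here, read from left to right, is a loss of carbon monoxide from a furan-2,3-dione to an alpha-oxoketene.

The bonds to be broken are O5-C3 and C3-C7. No two atoms that stand apart on the left are joined on the right, so the bonds new on the product side are new in their order alone.

The reactant, `COC(=O)C1=C(c2ncco2)OC(=O)C1=O`, has a five-membered ring of four carbons and one oxygen, with two carbonyl groups on adjacent ring carbons and one carbon-carbon double bond. Its labelled form is `COC(=O)[C:8]1=[C:4](c2ncco2)[O:5][C:3](=[O:9])[C:7]1=[O:1]`. In it, O5 links C3 and C4, and C3 carries O9 as its carbonyl oxygen. C7 carries O1 as its carbonyl oxygen and links C3 to C8, and C8 is double-bonded to C4. C8 bears a methyl ester group, and C4 bears an oxazole ring through the carbon between that ring's nitrogen and oxygen.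

One product is `[C-:3]#[O+:9]`, carbon monoxide, made up of C3 and O9 alone. Its C3-O9 bond, drawn double in the reactant, is a triple bond here, with a formal negative charge on C3 and a formal positive charge on O9.

The other product is `COC(=O)[C:8](=[C:7]=[O:1])[C:4](=[O:5])c1ncco1`, an open chain at the former ring atoms. In it, O5-C4 rises to a double bond, which makes C4 a ketone carbon bearing the oxazole ring. C8-C4 drops to a single bond, and C7-C8 rises to a double bond. C7 now has two neighbours, C8 and O1, each joined by a double bond. C8 is bonded to C7, C4 and the ester carbon.

One set of geometries, optimised at B3LYP-D3(BJ)/def2-SVP, serves both levels; each reaction energy is taken between the separate, relaxed molecules of the two sides; all energies are electronic energies in the gas phase.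

This step's reaction energy reads 18.4 kcal/mol at B3LYP-D3(BJ)/def2-SVP and 11.7 kcal/mol at B3LYP-D3(BJ)/def2-TZVP, a shift of -6.7 kcal/mol.

Among the 350 steps counted for this class, the median shift is -6.6 kcal/mol and eight of ten fall between -7.7 kcal/mol and -6.1 kcal/mol; among those counted, this step lies inside that span.

For a further step in this class, its reaction energy at B3LYP-D3(BJ)/def2-SVP less 6.6 kcal/mol stands for the one at B3LYP-D3(BJ)/def2-TZVP, allowing 1.1 kcal/mol (how far that span reaches from its median); it is the shift's spread that the margin measures: how near either level comes to the true value is another matter.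

On this step: 18.4 kcal/mol less 6.6 kcal/mol gives 11.8 kcal/mol, where B3LYP-D3(BJ)/def2-TZVP gives 11.7 kcal/mol, 0.1 kcal/mol away, inside the margin.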